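`CCOC(=O)C[C@@:4]1([Cl:2])[N:7]=[N:3]1`

Chlorine, Cl2, and a methylene group sit on the reacting carbon C4 in `CCOC(=O)C[C@@:4]1([Cl:2])[N:7]=[N:3]1>>CCOC(=O)C[C:4][Cl:2].[N:7]#[N:3]`. As drawn, from left to right, this step is a loss of dinitrogen from a diazirine to a carbene. The methylene carbon links C4 to the carbonyl carbon of an ethyl ester. C4 carries no hydrogen. On the left stands one molecule, with a three-membered ring of C4, N7 and N3. Its two nitrogen atoms bear no substituent; each has one bond to C4, and the N7-N3 bond between them is drawn double. On the right stand two molecules. One is the carbene, in which C4 is drawn with two bonds, one to Cl2 and one to the methylene carbon, and with no formal charge. The other is dinitrogen, a molecule of N7 and N3 alone, drawn with a triple bond between them. No pair of atoms on the product side is newly joined by a bond. C4-N7 breaks and C4-N3 breaks, which opens the ring and parts N7 and N3 from C4. The two levels differ in how the energy is computed, not in the structures: the geometries are those of B3LYP-D3(BJ)/def2-SVP; a reaction energy is the difference between the separate, relaxed molecules of the two sides; electronic energies in the gas phase are used throughout. The reaction energy of this step is 15.1 kcal/mol at B3LYP-D3(BJ)/def2-SVP, 8.7 kcal/mol at ωB97M-V/def2-TZVP; that is a shift of -6.4 kcal/mol. In this class, with 107 steps counted, the shift has a median of -6.2 kcal/mol, eight of ten from -6.8 kcal/mol to -5.3 kcal/mol; among those counted, this step lies inside that span. As to a further step of the class, take 6.2 kcal/mol off its reaction energy at B3LYP-D3(BJ)/def2-SVP to estimate the one at ωB97M-V/def2-TZVP; 0.9 kcal/mol is the margin, that span's farthest reach from its median; what the margin covers is the shift's spread among the counted steps, not the error of either level. For this step the rule yields 15.1 kcal/mol less 6.2 kcal/mol, that is 8.9 kcal/mol; the calculation at ωB97M-V/def2-TZVP has 8.7 kcal/mol, a gap of 0.2 kcal/mol, inside the margin.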